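A: The forecaster could see the structures and which bonds change, and it could see no number from the calculation.

B: Then start with the structures.

A: As drawn, the step is `C1CC([C:6]([O:1][CH2:5][C:2]#[CH:3])=[CH2:8])C1>>C1CC([C:6](=[O:1])[CH2:8][CH:3]=[C:2]=[CH2:5])C1`. As drawn, from left to right, this step is a propargyl Claisen-type [3,3]-sigmatropic rearrangement to an allene.

B: What can be read off the drawing?

A: O1 links C6 to C5. C6 also carries the methylene end C8 and a cyclobutyl group, a four-membered ring that appears on both sides of the arrow. C5 is bonded to C2, and C2 is triply bonded to the alkyne end C3. C8-C3 forms and O1-C5 breaks. On the product side, C6-O1 rises to a double bond and C8-C6 drops to a single bond. C5-C2 rises to a double bond and C2-C3 drops to a double bond, so C3, C2 and C5 make up the allene.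

B: What would someone with only that drawing make of the barrier?

A: The forecaster judged that the cyclobutyl group on C6 would act as a plain alkyl substituent. It argued that the bending at C3 would push the barrier above that of the all-alkene analogue. The forecaster assumed a purely thermal step without acid or metal help.

B: And the transition state?

A: The forecaster reasoned that the gain of a carbonyl should keep the transition state from being late. It expected the carbon-oxygen bond to be stretched and the forming carbon-carbon bond to be still long. The forecaster judged bond breaking and bond making to be balanced, and it concluded that the transition state would be central.

B: Now to the calculation. What does the path look like?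

A: The path has a single stage, and its saddle point has a single imaginary frequency of 498i cm-1.

B: How high is that saddle point?

A: The level is ωB97M-V/def2-TZVP//B3LYP-D3(BJ)/def2-SVP in the gas phase and the energies are given in electronic energy, unless something else is named; a barrier is counted from the minimum at the reactant end of the path. For the climb, the calculation gives a barrier of 31.2 kcal/mol in electronic energy above the minimum at the reactant end of the path at ωB97M-V/def2-TZVP//B3LYP-D3(BJ)/def2-SVP in the gas phase. The blind forecast of 30.0 kcal/mol for the barrier in electronic energy above the minimum at the reactant end of the path at ωB97M-V/def2-TZVP//B3LYP-D3(BJ)/def2-SVP in the gas phase was 1.2 kcal/mol too low, which counts as a hit.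

B: And the step as a whole?

A: Across it comes a -23.6 kcal/mol reaction energy in electronic energy between the minima at the two ends of the path at ωB97M-V/def2-TZVP//B3LYP-D3(BJ)/def2-SVP in the gas phase.

B: Let us take the geometry next, with the carbon-oxygen bond that breaks.

A: The optimised structures have O1-C5 at 1.41 Å at the reactant end of the path and O1-C5 at 1.66 Å at the transition state. The forecast of 1.92 Å for O1-C5 was 0.26 Å too long.

B: What about the new carbon-carbon bond?

A: Its final value is C8-C3 at 1.52 Å at the product end of the path, set against C8-C3 at 2.06 Å at the transition state. The forecast of 2.20 Å for C8-C3 was 0.14 Å too long, which counts as a hit.

B: Which charges can be compared along the path?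

A: By bond order is meant the Wiberg bond order in the IAO basis, by charge the IAO charge, at B3LYP-D3(BJ)/def2-SVP. The oxygen goes from O1 with a charge of -0.33 e at the reactant end of the path to O1 with a charge of -0.38 e at the transition state. The methylene end goes from C8 with a charge of -0.41 e at the reactant end of the path to C8 with a charge of -0.32 e at the transition state.

B: What are the bond orders at the saddle point?

A: The two bonds of the drawing have a bond order of 0.42 for C8-C3 and a bond order of 0.64 for O1-C5. Around them the ring of six reacting atoms shows a bond order of 1.27 for C6-O1, a bond order of 1.28 for C5-C2 and a bond order of 1.45 for C8-C6. The alkyne end of the ring has a bond order of 2.39 for C2-C3.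

B: How does the imaginary mode divide its motion?

A: C8-C3 makes up 64% of the stretching of the two forming and breaking bonds in the imaginary mode, and O1-C5 makes up 36% of the stretching of the two forming and breaking bonds in the imaginary mode.

B: Where does that leave the look of the transition state?

A: C8-C3 stands at 42% of its change in bond order at the transition state, and O1-C5 stands at 33% of its change in bond order. On average the two forming and breaking bonds stand at 37% of their change in bond order, with a synchronicity of 0.87 at the transition state. The blind forecast that the transition state would be central does not hold: this is an early transition state.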